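At the reactant end of the path, every bond is still as drawn on the left of the scheme `CO/[CH:5]=[CH:1]/[CH:2]=[O:6].c1ccc(S[CH:4]=[CH2:8])cc1>>CO[C@@H:5]1[CH:1]=[CH:2][O:6][C@H:4](Sc2ccccc2)[CH2:8]1`. The step drawn here, read from left to right, is a hetero-Diels-Alder reaction of a heterodiene with an alkene.

The partner `CO/[CH:5]=[CH:1]/[CH:2]=[O:6]` holds the chain C5, C1, C2, O6: C5 carries the methoxy group and is doubly bonded to C1, C1 is singly bonded to C2, and C2 is doubly bonded to O6. The partner `[CH2:8]=[CH:4]Sc1ccccc1` contributes two carbons: C4 carries the phenylthio group through sulfur and is doubly bonded to the methylene end C8. Read from the drawing, two bonds form, C5-C8 and O6-C4. C1-C2 rises to a double bond, C5-C1 drops to a single bond, C2-O6 drops to a single bond, and C8-C4 drops to a single bond. The product `CO[C@@H:5]1[CH:1]=[CH:2][O:6][C@H:4](Sc2ccccc2)[CH2:8]1` holds a six-membered ring of five carbons and one oxygen. In that ring, C8 stands between C5 and C4, the atoms that bear the methoxy and the phenylthio groups.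

What the drawing leaves open is the course of these changes along the path, and that takes numbers. For the energies, unless something else is named, an energy here is an electronic energy at B3LYP-D3(BJ)/def2-SVP in the gas phase and a barrier is counted from the complex of the two partners. For the bonds, by bond order is meant the Wiberg bond order in the IAO basis.

Atoms C5 and C8 are one pair to watch, and O6 and C4 the other: the point at 1% of the stretch of the path in which the bonds change has an electronic energy at B3LYP-D3(BJ)/def2-SVP in the gas phase of 7.9 kcal/mol above the complex of the two partners, with 2.48 Å for C5-C8 (bond order 0.08), 2.65 Å for O6-C4 (0.03).

Where on the path does the transition state lie? Early or late is judged here by the bond orders: on average the two forming bonds have come 41% of their way at the transition state (early under 40%, late over 60%), which makes it central; the place on the way, in per cent of the stretch, is a second measure. On the second measure, 45% of the stretch of the path in which the bonds change lies before the transition state. For the transition state itself, the calculation finds a 23.1 kcal/mol barrier in electronic energy above the complex of the two partners at B3LYP-D3(BJ)/def2-SVP in the gas phase. Beside it stands a 26.9 kcal/mol barrier in electronic energy above the complex of the two partners at ωB97M-V/def2-TZVP//B3LYP-D3(BJ)/def2-SVP in the gas phase.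

Which of the two new bonds has come further at the transition state? At the transition state, C5-C8 is further along than O6-C4.

Do C5-C8 and O6-C4 change together or one after the other? Along the path O6-C4 lags behind C5-C8.

At what place on the stretch does each of them make half of its change? C5-C8 has made half of its change by 39% of the stretch of the path in which the bonds change, and O6-C4 has made half of its change by 68% of that stretch. The path has a single stage.

The same two bonds, C5-C8 and O6-C4, are the ones to read next: the point at 51% of the stretch of the path in which the bonds change has an electronic energy at B3LYP-D3(BJ)/def2-SVP in the gas phase of 22.6 kcal/mol above the complex of the two partners, with 1.77 Å for C5-C8 (bond order 0.70), 2.28 Å for O6-C4 (0.26).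

At 51% of that stretch the path is not yet at its end: the energy there lies 35.3 kcal/mol above the minimum at the product end of the path. The step as a whole has a reaction energy that comes to -12.7 kcal/mol in electronic energy between the minima at the two ends of the path at B3LYP-D3(BJ)/def2-SVP in the gas phase.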